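`C/[CH:1]=[NH+:5]\[CH-:6]N.N[CH:4](N)N`

The forecaster pictured a group transfer of the ene type on seeing the two structures: a dipole spanning C1, N5 and C6 would insert into the C4-H4 bond. Partner A is `C/[CH:1]=[NH+:5]\[CH-:6]N`, which bears C1, N5 and C6, and partner B is `N[CH:4](N)N`, which bears C4 and H4. As drawn, C1 carries a methyl group and is double-bonded to N5, which bears the positive charge, while C6 bears the negative charge and an amino group. C4 carries three amino groups beside H4. C4-C6 forms, and C1-H4 forms in the same step. C4-H4 breaks, and C1-N5 drops to a single bond. The product as drawn has lost both formal charges.

The forecaster reasoned that the three amino groups on C4 should let H4 leave as a hydride with ease. It reasoned that C1 should be an excellent acceptor for that hydride. The forecaster concluded that so good a donor and acceptor in a pre-arranged complex should make the barrier easy to cross. The forecaster reasoned that the loss of both formal charges should make the step strongly exothermic. It concluded that the transition state should be early. The forecaster expected C4-H4 to be stretched at that point. It reasoned that C6 would bond to C4 only once hydride loss had drained electron density from C4. The forecaster expected C4-C6 to be still long and weakly bonding at the transition state.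

The calculation locates a saddle point with a single imaginary frequency of 1032i cm-1, and the path has a single stage. Consider the bond that H4 leaves: the optimised structures show C4-H4 measuring 1.10 Å at the reactant end of the path and C4-H4 measuring 1.57 Å at the transition state. The forecast of 1.35 Å for C4-H4 came out 0.22 Å too short. For the new carbon-carbon bond, the path offers C4-C6 measuring 1.58 Å at the product end of the path and C4-C6 measuring 2.94 Å at the transition state. The forecast of 2.40 Å for C4-C6 came out 0.54 Å too short. Where H4 arrives, the optimised geometries give C1-H4 measuring 1.30 Å and C1-H4 measuring 1.11 Å at the product end of the path. Three figures describe the motion at the saddle point. Of the stretching of the three forming and breaking bonds in the imaginary mode, C4-H4 makes up 58%. Of the stretching of the three forming and breaking bonds in the imaginary mode, C1-H4 makes up 42%. Of the stretching of the three forming and breaking bonds in the imaginary mode, C4-C6 makes up 0%.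

How far the bonds have come needs a common measure. Charges are IAO charges and bond orders are Wiberg bond orders in the IAO basis, at B3LYP-D3(BJ)/def2-SVP. The saddle point carries a C4-C6 bond order of 0.17 at the transition state, a C1-H4 bond order of 0.57 and a C4-H4 bond order of 0.36. C4-C6 has covered 19% of the way to its product bond order, while C1-H4 has covered 61% of the way to its product bond order. C4-H4 has covered 61% of the way to its product bond order, and the three forming and breaking bonds have made 47% of their change in bond order on average. The blind forecast that the transition state would be early does not hold: this is a central transition state. As for the sequence, along the path C4-H4 and C1-H4 change together, and along the path C4-C6 lags behind C1-H4.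

Charge moves between the partners as well: partner A has given up 0.17 e of charge at the transition state, and partner B has taken up 0.17 e of charge at the transition state. The forecast that H4 would leave as a hydride implies the opposite net flow, and does not hold by this measure. Among the frontier orbitals, the gap from the HOMO of partner A to the LUMO of partner B at B3LYP-D3(BJ)/def2-SVP, 5.1 eV, is smaller than the gap from the HOMO of partner B to the LUMO of partner A at B3LYP-D3(BJ)/def2-SVP, 6.8 eV.

What remains is the cost of reaching this geometry. Barriers are counted from the complex of the two partners; unless something else is named they are given in electronic energy, in the gas phase, at ωB97M-V/def2-TZVP//B3LYP-D3(BJ)/def2-SVP. Across the whole step the calculation gives a -44.9 kcal/mol reaction energy in electronic energy between the minima at the two ends of the path at ωB97M-V/def2-TZVP//B3LYP-D3(BJ)/def2-SVP in the gas phase. Dividing the climb between the two partners offers one further view: the electronic distortion energy of partner A at B3LYP-D3(BJ)/def2-SVP in the gas phase, 21.8 kcal/mol, is smaller than that of partner B, 41.6 kcal/mol. Set against these costs stands an electronic interaction energy of -42.8 kcal/mol between the two distorted partners at the transition state at B3LYP-D3(BJ)/def2-SVP in the gas phase. The remaining question is the height of the barrier itself: on the geometries optimised at B3LYP-D3(BJ)/def2-SVP, the saddle point's and those of the minima on both sides, the barrier in electronic energy above the complex of the two partners in the gas phase comes to 29.4 kcal/mol at B3LYP-D3(BJ)/def2-SVP, 34.3 kcal/mol at M06-2X/def2-TZVP and 33.8 kcal/mol at ωB97M-V/def2-TZVP. The blind forecast of 14.0 kcal/mol for the barrier in electronic energy above the complex of the two partners at ωB97M-V/def2-TZVP//B3LYP-D3(BJ)/def2-SVP in the gas phase came out 19.8 kcal/mol too low.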